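What barrier does the step `C[CH2:1][NH:6]/[C:5](O)=[N:9]/N>>[H]/[N:6]=[C:5](\O)[N:9](N)[CH2:1]C` face, how long are its two changing carbon-nitrogen bonds at the top of the path, and where along the path does that top lie?

Seeing these structures, the forecaster thought of an intramolecular shift of an alkyl group. The drawings give the atoms involved. On the left, N6 carries the ethyl group and one hydrogen, C5 carries N6 and a hydroxyl group, and C5 is joined to N9 by a double bond. N9 carries a terminal amino group. On the right, the ethyl group stands on N9, which keeps its amino group, while N6 keeps only its hydrogen and C5 keeps its hydroxyl group. C1 is the ethyl carbon bonded to nitrogen. C1-N9 forms and C1-N6 breaks. N6-C5 rises to a double bond and C5-N9 drops to a single bond. C1, N6, C5 and N9 are the reacting atoms, so they form a ring of four atoms.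

The forecaster pictured C1 partly bonded to both nitrogens at once in a tight arrangement. It reasoned that a saturated carbon moving between two atoms two bonds apart would have no good orbital pathway. It argued that C1 would have to bridge the two centres with a single tetrahedral lobe, and that the bonding would therefore be weak. Neither nitrogen was thought to offer much help. The hydroxyl group and the terminal amino group were thought to be spectators. The forecaster concluded that the barrier should lie in the range of forbidden suprafacial shifts of alkyl groups.

The forecaster reasoned that the two ends would be close analogues of each other, with the ethyl group on one nitrogen of the core or on the other. It inferred that the step would be nearly thermoneutral. It expected the two partial carbon-nitrogen bonds to be roughly symmetric. Both distances should be considerably stretched from a normal single bond. C1-N6 should be marginally shorter than C1-N9. The transition state should be central.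

Now to the calculation, which has a single imaginary frequency of 601i cm-1 at the top of the climb, and the path has a single stage.

What does the climb cost? Unless something else is named, an energy here is an electronic energy at ωB97M-V/def2-TZVP on geometries from B3LYP-D3(BJ)/def2-SVP in the gas phase, and a barrier is counted from the minimum at the reactant end of the path. For this step the climb comes out as a barrier in electronic energy above the minimum at the reactant end of the path at ωB97M-V/def2-TZVP//B3LYP-D3(BJ)/def2-SVP in the gas phase that comes to 77.3 kcal/mol. The blind forecast of 62.0 kcal/mol for the barrier in electronic energy above the minimum at the reactant end of the path at ωB97M-V/def2-TZVP//B3LYP-D3(BJ)/def2-SVP in the gas phase was 15.3 kcal/mol too low. Between the two ends of the step stands a reaction energy of 2.0 kcal/mol in electronic energy between the minima at the two ends of the path at ωB97M-V/def2-TZVP//B3LYP-D3(BJ)/def2-SVP in the gas phase.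

How long are the two bonds at the top? The bond that breaks starts from a C1-N6 distance of 1.45 Å at the reactant end of the path. On the way up the path has a C1-N6 distance of 2.21 Å at the transition state. The forecast of 2.05 Å for C1-N6 was 0.16 Å too short. The bond that forms ends with a C1-N9 distance of 1.46 Å at the product end of the path. The optimised structure at the top has a C1-N9 distance of 2.21 Å at the transition state. The forecast of 2.08 Å for C1-N9 was 0.13 Å too short, which counts as a hit. C1-N9 at the transition state, 2.21 Å, and C1-N6, 2.21 Å, are about the same.

Lengths are one measure, and the electrons give another. Bond orders are Wiberg bond orders in the IAO basis and charges are IAO charges, at B3LYP-D3(BJ)/def2-SVP. The two bonds to the ethyl carbon appear as C1-N9 with a bond order of 0.37 at the transition state and C1-N6 with a bond order of 0.38. The two bonds on C5 come next, N6-C5 with a bond order of 1.47 and C5-N9 with a bond order of 1.33.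

How is the charge shared out? The nitrogen that gives up the ethyl group carries -0.33 e on N6 at the reactant end of the path and -0.53 e on N6 at the transition state. The nitrogen that receives it carries -0.42 e on N9 at the reactant end of the path and -0.35 e on N9 at the transition state. The migrating carbon itself carries -0.12 e on C1 at the reactant end of the path and -0.08 e on C1 at the transition state.

And how is the motion over the top divided? Of the stretching of the two forming and breaking bonds in the imaginary mode, C1-N6 makes up 77%, and of the stretching of the two forming and breaking bonds in the imaginary mode, C1-N9 makes up 23%.

How far have the two bonds come? C1-N6 has covered 62% of the way to its product bond order at the transition state, and C1-N9 has covered 37% of the way to its product bond order. At the transition state, C1-N6 is further along than C1-N9. The two forming and breaking bonds have made 50% of their change in bond order on average at the transition state, and the calculation has a synchronicity of 0.75 at the transition state. The blind forecast that the transition state would be central holds: the saddle point is central.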